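`CCOC(=O)C[C:9]#[CH:5].C[BH:6]C`

Which bonds have to be made and broken among C5, C9, B6 and H6 in `CCOC(=O)C[C:9]#[CH:5].C[BH:6]C>>CCOC(=O)C/[CH:9]=[CH:5]/[B:6](C)C`? Two bonds form, C5-B6 and C9-H6, and one breaks, B6-H6.

The step drawn here, read from left to right, is a hydroboration of an alkyne by a free monomeric borane, boron and hydrogen adding to one side over four centres.

What stands on the left? One molecule is the ethyl ester `[CH:5]#[C:9]CC(=O)OCC`, a terminal alkyne. Its triple bond C5-C9 joins C5, the terminal carbon with its own hydrogen, to C9, and a single methylene group separates C9 from the ester carbonyl. The other molecule is dimethylborane, `C[BH:6]C`, in which B6 carries two methyl groups and H6.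

What stands on the right? There is one molecule, `CCOC(=O)C/[CH:9]=[CH:5]/[B:6](C)C`, an alkenylborane that bears the ethyl ester at the far end of its methylene group. The carbon pair C5-C9, triple on the left, is drawn as a double bond here.

Which alkyne carbon takes which atom? Boron goes to the terminal carbon: C5 carries B6 beside its own hydrogen. The hydrogen from boron goes to the inner carbon: C9 carries the former H6 beside the methylene group.

How are these groups arranged across the double bond? As drawn, B6 and the methylene carbon are trans to each other, and B6 and H6 are cis.

The geometries, the harmonic frequencies and the energies all come from one level, B3LYP-D3(BJ)/def2-SVP in the gas phase; in this class two molecules become one; each reaction energy is the difference between the separate, relaxed molecules of the two sides: what the product side has, less what the reactant side has; each species counts as an ideal gas at 1 atm, 298.15 K.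

The electronic reaction energy of this step, -56.1 kcal/mol, becomes -40.5 kcal/mol in free energy: the correction amounts to +15.6 kcal/mol.

+11.6 kcal/mol is the entropy term by itself: two freely moving molecules have become one, which trades translation and rotation for vibration; beside the entropy term stands +4.0 kcal/mol of zero-point energy and thermal enthalpy.

Over all 22,021 computed steps in which two molecules become one, whatever their class, none larger than 28 non-hydrogen atoms, the corrections centre on a median of +18.1 kcal/mol, with four in five between +16.1 kcal/mol and +19.7 kcal/mol; without a class to go by, the estimate is the electronic reaction energy plus 18.1 kcal/mol, give or take 2.0 kcal/mol. That margin comes from the classes counted, most of them cycloadditions, and does not hold for every class: many steps that join two molecules add only about 15 kcal/mol.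

In this class by itself 104 steps are counted: a median correction of +15.4 kcal/mol, with four in five from +13.8 kcal/mol to +16.6 kcal/mol; the step told here stands inside that range.

To estimate the reaction energy in free energy of a further step of this class, add 15.4 kcal/mol to its electronic reaction energy and allow 1.6 kcal/mol (how far that range reaches from its median); such a margin covers the correction alone and says nothing of how accurate either reaction energy is.

On this step the coarser rule gives -38.0 kcal/mol against -40.5 kcal/mol computed: 2.5 kcal/mol apart, outside the coarser rule's margin of 2.0 kcal/mol.

By the class's rule the estimate is -56.1 kcal/mol plus 15.4 kcal/mol, or -40.7 kcal/mol: a gap of 0.2 kcal/mol to the computed -40.5 kcal/mol, inside that rule's margin of 1.6 kcal/mol; of the two the class's rule lands nearer.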